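`O=C[C:9](COC/[CH:1]=[CH:5]/[CH:6]=[CH2:4])=[CH2:7]`

A: Two bonds have to be made, C4-C7 and C1-C9, in `O=C[C:9](COC/[CH:1]=[CH:5]/[CH:6]=[CH2:4])=[CH2:7]>>O=C[C@:9]12COC[C@@H:1]1[CH:5]=[CH:6][CH2:4][CH2:7]2`. No bond has to break outright.

B: What else changes in the drawing?

A: C5-C1 drops to a single bond, C7-C9 drops to a single bond, C4-C6 drops to a single bond, and C6-C5 rises to a double bond. As drawn, from left to right, this step is an intramolecular Diels-Alder reaction.

B: What does the product look like?

A: In `O=C[C@@:9]12[CH2:7][CH2:4][CH:6]=[CH:5][C@H:1]1COC2`, C1, C5, C6, C4, C7 and C9 make up a six-membered ring. A five-membered ring holding the oxygen shares the C1-C9 bond with it.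

B: Where was the saddle point found?

A: It was optimised at B3LYP-D3(BJ)/def2-SVP, along with the minima on both sides, and its shape is trans, with the aldehyde carbonyl group s-cis to the reacting double bond beside it. Every other level is a single point on those geometries.

B: So how high is the barrier, and how far does the number differ from level to level?

A: The level is B3LYP-D3(BJ)/def2-SVP in the gas phase, the energies are given in electronic energy and a barrier is counted from the reactant at its lowest located minimum, unless something else is named. In the calculation, the step has a 20.4 kcal/mol barrier in electronic energy above the reactant at its lowest located minimum at B3LYP-D3(BJ)/def2-SVP in the gas phase.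

B: And the single points, one functional at a time?

A: The first single point gives the step a 23.4 kcal/mol barrier in electronic energy above the reactant at its lowest located minimum at M06-2X/6-311+G(d,p)//B3LYP-D3(BJ)/def2-SVP in the gas phase. With the other basis set, the step has a 24.8 kcal/mol barrier in electronic energy above the reactant at its lowest located minimum at M06-2X/def2-TZVP//B3LYP-D3(BJ)/def2-SVP in the gas phase.

B: The second functional?

A: Its first basis set gives a 25.5 kcal/mol barrier in electronic energy above the reactant at its lowest located minimum at ωB97X-D/6-311+G(d,p)//B3LYP-D3(BJ)/def2-SVP in the gas phase. Its second gives a 26.6 kcal/mol barrier in electronic energy above the reactant at its lowest located minimum at ωB97X-D/def2-TZVP//B3LYP-D3(BJ)/def2-SVP in the gas phase.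

B: Now the reaction energies, in the same order.

A: The step starts the series with a reaction energy that comes to -26.2 kcal/mol in electronic energy between the reactant and the product, each at its lowest located minimum at B3LYP-D3(BJ)/def2-SVP in the gas phase. The first single point gives a reaction energy that comes to -29.7 kcal/mol in electronic energy between the reactant and the product, each at its lowest located minimum at M06-2X/6-311+G(d,p)//B3LYP-D3(BJ)/def2-SVP in the gas phase. Next stands a reaction energy that comes to -27.7 kcal/mol in electronic energy between the reactant and the product, each at its lowest located minimum at M06-2X/def2-TZVP//B3LYP-D3(BJ)/def2-SVP in the gas phase. The second functional brings a reaction energy that comes to -31.0 kcal/mol in electronic energy between the reactant and the product, each at its lowest located minimum at ωB97X-D/6-311+G(d,p)//B3LYP-D3(BJ)/def2-SVP in the gas phase. The series closes with a reaction energy that comes to -29.5 kcal/mol in electronic energy between the reactant and the product, each at its lowest located minimum at ωB97X-D/def2-TZVP//B3LYP-D3(BJ)/def2-SVP in the gas phase.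

B: How does each barrier stand against the one at the geometry's own level?

A: In electronic energy in the gas phase, the change from B3LYP-D3(BJ)/def2-SVP to M06-2X/6-311+G(d,p)//B3LYP-D3(BJ)/def2-SVP raises the barrier, counted from the reactant at its lowest located minimum, by 3.0 kcal/mol. For the second basis set, in electronic energy in the gas phase, the change from B3LYP-D3(BJ)/def2-SVP to M06-2X/def2-TZVP//B3LYP-D3(BJ)/def2-SVP raises the barrier, counted from the reactant at its lowest located minimum, by 4.4 kcal/mol.

B: And for the other functional?

A: In electronic energy in the gas phase, the change from B3LYP-D3(BJ)/def2-SVP to ωB97X-D/6-311+G(d,p)//B3LYP-D3(BJ)/def2-SVP raises the barrier, counted from the reactant at its lowest located minimum, by 5.1 kcal/mol. For its second basis set, in electronic energy in the gas phase, the change from B3LYP-D3(BJ)/def2-SVP to ωB97X-D/def2-TZVP//B3LYP-D3(BJ)/def2-SVP raises the barrier, counted from the reactant at its lowest located minimum, by 6.2 kcal/mol.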